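Notes on this step. The forecaster could see the drawn structures, the bonds that change, the level and the medium, and no number of the calculation. What it could not see was any energy or any length at the transition state. The reaction as drawn:

`CC(C)(C)O[C@@:4](Oc1ccccc1)([N@@H+:10]1CN(NC(=O)CCC(=O)O)C(=O)[C@@H]1Cc1ccccc1)[O-:3].c1ccc[nH:6][c:9]1=[O:11]>>c1ccc(cc1)C[C@@H]1[N:10](CN(C1=O)NC(CCC(=O)O)=O)[C@@:4](OC(C)(C)C)(Oc1ccccc1)[OH:3].[OH:11][c:9]1cccc[n:6]1`

As drawn, the step is a proton relay through 2-pyridone which converts a zwitterionic tetrahedral adduct into the neutral one.

Reading the left side: C4 carries O3 with a formal negative charge, a tert-butoxy group, a phenoxy group and the ring nitrogen N10. That nitrogen sits in a five-membered ring, bears H10 and has a formal positive charge. The pyridone has H6 on N6 and O11 on C9. Between the two sides O3-H6 and H10-O11 form, while N10-H10 and N6-H6 break. In the product O3 carries the former H6, N10 has lost H10, and the pyridone has become its hydroxypyridine tautomer with the former H10 on O11.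

The forecaster reasoned that a charge-separated reactant would lie far above the neutral product in the gas phase. It thought the alkoxide on C4 a very strong base and the ammonium a strong acid. It expected the loss of both charges to release more energy than the move to the hydroxypyridine tautomer would cost. The forecaster reasoned that so exothermic a step should have an early saddle point. The forecaster inferred the barrier height from that early position, and it thought the zero-point energy of the stretching modes might trim the figure.

The forecaster expected an asynchronous saddle point. It reasoned that the pull of the alkoxide on H6 should be the driving force, so H6 should stand nearly delivered to O3. It expected N10-H10 to be stretched somewhat, with that transfer waiting for negative charge to gather on O11.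

Now the calculation. OrbMol v2 (a neural network potential) produced both geometries and energies. The scale is gas-phase free energy (298 K and 1 atm, Grimme's treatment of low modes), from the reactant-side minimum; at the start of the path the molecules lie together as a single complex.

For the step as a whole the calculation yields a -2.4 kcal/mol reaction energy between the minima at either end, where the products lie together as one complex. At this level, and between these complexes, the step is less downhill than the forecaster expected. The step itself has a barrier of 1.7 kcal/mol. The blind guess of 3.0 kcal/mol for the barrier lies 1.3 kcal/mol over the calculated value. The barrier is counted from a single conformer and arrangement of the partners, and a lower one is not ruled out.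

Next, the geometry of the saddle point. Bond orders are Wiberg's, by GFN2-xTB. Two carbon-oxygen bonds belong here as well, with a C4-O3 bond order of 1.18 at the saddle and an O11-C9 bond order of 1.29.

Take the proton H6. On the pyridone side the calculation shows N6-H6 at 1.04 Å at the start of the path and N6-H6 at 1.17 Å at the saddle point. The saddle point carries an N6-H6 bond order of 0.57 beside an O3-H6 bond order of 0.31. On O3 the optimised structures give O3-H6 of length 0.99 Å at the end of the path and O3-H6 at 1.33 Å at the saddle. The guess of 1.12 Å for O3-H6 is 0.21 Å shorter than the calculated value.

The remaining proton is H10. Its new partner O11 comes with an H10-O11 length of 0.99 Å at the path's end and H10-O11 at 1.17 Å at the saddle point. For this proton the saddle point has an H10-O11 bond order of 0.50 and an N10-H10 bond order of 0.37. Its bond to the ring nitrogen stands at N10-H10 at 1.05 Å in the path's first minimum and N10-H10 at 1.34 Å in the transition structure. The guess of 1.20 Å for N10-H10 is 0.14 Å shorter than the calculated value. The forecast that H6 would lead did not hold: at the saddle point the transfer of H10 is further along. The potential was built to copy ωB97M-V with def2-TZVPD. To match DFT on similar steps, the energy of the saddle point was lowered by three tenths of a kcal/mol.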